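How high is the barrier for this step: `c1(Cc2ccccc2)[c:5]([O-:2])c(cc[n+]1C)C(=O)[O-].[CH3:7][Cl:6]>>C(c1ccccc1)c1[n+](C)ccc([c:5]1[O:2][CH3:7])C(=O)[O-].[Cl-:6]`?

The step is a halide displacement at carbon by an aryloxide.

What I read off the drawing comes before any number. The substrate is a six-membered ring with a positively charged nitrogen that bears a methyl group. C5 carries O2, and O2 bears a negative formal charge. The ring carbons on both sides of C5 carry groups: a carboxylate on one and a benzyl on the other. The other reactant is chloromethane, where C7 holds three hydrogens and Cl6. Comparing the two sides of the drawing, O2-C7 forms and C7-Cl6 breaks. In the product O2 is bonded to both C5 and C7, and Cl6 stands alone as chloride.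

That gives me a short list of questions. What are the two reacting distances on each side of the drawing, and what are they at the transition state? The reactant has C7-Cl6 of length 1.81 Å at the reactant end, and the product has an O2-C7 separation of 1.44 Å at the path's end. The saddle point shows lengths of 1.86 Å for O2-C7 and 2.43 Å for C7-Cl6 in the transition state.

Do O2, C7 and Cl6 stand on a line there? The optimised structure shows O2-C7-Cl6 at 173° in the transition state.

Next, how far has each bond changed? A word on terms: the charges and the Wiberg bond orders come from GFN2-xTB. The saddle point has O2-C7 with a bond order of 0.48 at the transition state and C7-Cl6 with a bond order of 0.36.

What about the bond that ties the reacting oxygen to the ring? The same structure has C5-O2 with a bond order of 1.27.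

Which partner supplies the electrons? The substrate has given up charge at the saddle point, and the chloromethane has taken up charge at the transition state.

Now for what a chemist planning this step wants to know, the energy.

Both geometries and energies stem from a neural network potential named OrbMol v2.

On the energies, gas-phase free energy (1 atm, 298 K, low modes treated after Grimme) is meant, counted from the separate molecules, unless said otherwise.

So how high is the climb? The calculation arrives at a barrier that comes to 24.4 kcal/mol. The path started from one initial conformer.

And how do the two sides of the drawing compare? Computed, the balance is a reaction energy that comes to 11.8 kcal/mol between the separated, relaxed molecules of both sides. The potential imitates ωB97M-V with def2-TZVPD. In a polar solvent, which stabilises the halide ion, such an alkylation as a rule runs downhill; the uphill reaction energy holds for the gas phase.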